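The labels in `[H]/N=[CH:9]/[O:5]O.N=[CH2:1]>>[H]/N=[CH:1]\[CH:9]=N\[H].O[OH:5]` mark the bonds that have to be made and broken: C9-C1 and O5-H1 form, C1-H1 and C9-O5 break. The steps classed with this one are steps that start from two molecules, taken from a public data set and computed anew; they share one pattern of bonds with it: a carbon-carbon bond forms, a hydrogen-oxygen bond forms, a carbon-hydrogen bond breaks and a carbon-oxygen bond breaks. The class takes in which changing bonds share an atom and leaves out all else in a structure; in size the members go up to 10 non-hydrogen atoms. The molecule `[H]/N=[CH:9]/[O:5]O` is an imine whose carbon C9 bears one hydrogen, a double bond to a nitrogen that carries its own hydrogen, and a hydroperoxy group attached through O5. The other oxygen of that group carries a hydrogen. Its partner `N=[CH2:1]` is methanimine: C1 bears two hydrogens, H1 among them, and a double bond to a nitrogen that also carries a hydrogen. Both molecules are neutral and open-chained, and C9 and C1 are the two imine carbons of the pair. At the saddle point the reacting atoms C9, C1, H1 and O5 form a ring of four atoms. New in `[H]/N=[CH:1]\[CH:9]=N\[H]` is the C9-C1 bond, which links two carbons that each bear one hydrogen and a double bond to nitrogen. New in `O[OH:5]`, hydrogen peroxide, is the O5-H1 bond: O5 now bears the former H1 and the other oxygen. Measured from the separated molecules, the two barriers share one level, B3LYP-D3(BJ)/def2-SVP in the gas phase, which also gave geometries and harmonic frequencies; in this class two molecules meet at the saddle point. A barrier with zero-point energy is the electronic barrier plus the change in the energy that vibrations retain at absolute zero. This step's barrier goes from 76.3 kcal/mol in electronic energy to 73.4 kcal/mol with zero-point energy: by -2.9 kcal/mol. Four in five of 71 counted steps of the class show a correction from -4.0 kcal/mol to -2.1 kcal/mol, median -3.0 kcal/mol; this step's correction lies inside that range. Taking 3.0 kcal/mol off the electronic barrier of each of these steps gave the one with zero-point energy to within 1.0 kcal/mol in at least four cases in five: the margin to keep. The rule's answer for this step is 73.3 kcal/mol, the calculated barrier 73.4 kcal/mol; they part by 0.1 kcal/mol: inside the margin.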